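The diazo compound `C[CH:4]=[N+:5]=[N-:8]` has its carbon C4 bonded to a methyl group, one hydrogen and N5. N5 is the central nitrogen, with a formal positive charge, and the terminal N8 carries the formal negative charge. The alkene `CCO[CH:7]=[C:3](C)C` has two different ends: C7 bears one hydrogen and an ethoxy group, and C3 bears two methyl groups and no hydrogen. The reaction as drawn joins these two molecules: `C[CH:4]=[N+:5]=[N-:8].CCO[CH:7]=[C:3](C)C>>CCO[C@@H:7]1[C@@H:4](C)[N:5]=[N:8][C:3]1(C)C`. As drawn, from left to right, this step is a 1,3-dipolar cycloaddition of a diazo compound to an alkene.

Two bonds form, C4-C7 and N8-C3. The carbon with the ethoxy group is thus joined to the diazo carbon, and the carbon with the two methyl groups to the terminal nitrogen. C4-N5 drops to a single bond, and C7-C3 drops to a single bond. The drawn product `CCO[C@@H:7]1[C@@H:4](C)[N:5]=[N:8][C:3]1(C)C` is a neutral five-membered ring made of C3, C7, C4, N5 and N8, with a double bond between the two nitrogens. In it, C3 is bonded to N8, C7 and two methyl carbons; C7 to C3, C4, the ethoxy oxygen and a hydrogen; C4 to C7, N5, a methyl carbon and a hydrogen. The drawing defines the configuration at C7 and at C4.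

Energies and distances lie beyond the drawing and come from the calculation. The level is B3LYP-D3(BJ)/def2-SVP in the gas phase, the energies are given in electronic energy and a barrier is counted from the complex of the two partners, unless something else is named. The bond orders are of Wiberg's kind, in the IAO basis.

On the path, the atoms to look at are C4 and C7, and N8 and C3, the pairs of the two new bonds. 1% into the stretch of the path in which the bonds change, the electronic energy at B3LYP-D3(BJ)/def2-SVP in the gas phase stands at 13.0 kcal/mol above the complex of the two partners; C4-C7 is 2.58 Å long (bond order 0.06), N8-C3 is 2.62 Å long (0.05).

Where does the transition state lie? The transition state is reached at 35% of the stretch of the path in which the bonds change. How high is the barrier there? The calculation gives a 22.2 kcal/mol barrier above the complex of the two partners, in electronic energy at B3LYP-D3(BJ)/def2-SVP in the gas phase. Beside it stands a 23.3 kcal/mol barrier above the complex of the two partners, in electronic energy at ωB97M-V/def2-TZVP//B3LYP-D3(BJ)/def2-SVP in the gas phase. How far have the two forming bonds come at the transition state? The two forming bonds have made 32% of their change in bond order at the transition state, on average: by that measure (under 40% early, over 60% late) it is early; where it lies on the way, in per cent of the stretch, is another measure. Along the path the bonds change in one stage.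

Past the transition state, the atoms to look at are again C4 and C7, and N8 and C3. 98% into the stretch of the path in which the bonds change, the electronic energy at B3LYP-D3(BJ)/def2-SVP in the gas phase stands at 17.3 kcal/mol below the complex of the two partners; C4-C7 is 1.60 Å long (bond order 0.94), N8-C3 is 1.67 Å long (0.86). At 98% of that stretch the path is not yet at its end: the energy there lies 7.0 kcal/mol above the minimum at the product end of the path. The step has a -24.3 kcal/mol reaction energy between the minima at the two ends of the path, in electronic energy at B3LYP-D3(BJ)/def2-SVP in the gas phase. On the same geometries the more reliable ωB97M-V/def2-TZVP gives this step a reaction energy of -33.8 kcal/mol.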